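Notes on this one, starting from what sits at the reacting atoms. The diene `[CH2:1]=[CH:4][C:8](=[CH2:7])F` carries a fluorine on the inner carbon C8, which is bonded to the methylene end C7; the other inner carbon, C4, bears a hydrogen and is bonded to the methylene end C1. The other molecule, `[S:9]=[CH:5]c1ncco1`, has a carbon-sulfur double bond, C5-S9, and C5 bears a hydrogen and an oxazole ring, attached through the ring carbon between oxygen and nitrogen. With labels, the step reads `F[C:8]([CH:4]=[CH2:1])=[CH2:7].c1coc([CH:5]=[S:9])n1>>F[C:8]1=[CH:4][CH2:1][S:9][C@H:5](c2ncco2)[CH2:7]1`. As drawn, from left to right, this step is a hetero-Diels-Alder reaction of a diene with a thiocarbonyl compound.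

Two bonds form: C7-C5 joins one methylene end of the diene to the thiocarbonyl carbon, and C1-S9 joins the other methylene end to sulfur. C5-S9 drops to a single bond. In the diene, C7-C8 drops to a single bond, C4-C1 drops to a single bond, and C8-C4 rises to a double bond. At the saddle point the reacting atoms form a ring of six atoms, and the shape is endo. New in the product is a six-membered ring holding one sulfur, with the fluorine on a ring double bond at C8 and the oxazole ring on the stereocentre C5, drawn as a single enantiomer.

The class here is one where two molecules meet at the saddle point; the barriers stand above the separated molecules, and B3LYP-D3(BJ)/def2-SVP supplied energies, geometries and harmonic frequencies, for ideal gases at 298.15 K, 1 atm each. Three terms lead from the electronic barrier to the free energy of activation: zero-point energy, thermal enthalpy, and minus the temperature times the entropy, each as a change. On this step a correction of +14.0 kcal/mol links the electronic barrier, 2.8 kcal/mol, to the barrier in free energy, 16.8 kcal/mol. At the saddle point the two partners travel and tumble as one body; the free motion that is lost shows in the entropy term, +13.3 kcal/mol by itself. 148 steps counted for the class: a median correction of +14.7 kcal/mol, four in five between +13.8 kcal/mol and +15.8 kcal/mol; this step's correction lies inside that range. Expect a further step's barrier in free energy to be its electronic barrier plus 14.7 kcal/mol, with a margin of 1.1 kcal/mol, as in at least four of five counted steps of the class. 2.8 kcal/mol plus 14.7 kcal/mol makes 17.5 kcal/mol; computed: 16.8 kcal/mol; the gap, 0.7 kcal/mol, lies inside the margin.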